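A: Start with what sits on the reacting atoms in `CO[B-:5](OC)([c:4]1ccncc1)[N:2](C)[Cl:9]>>CO[B:5](OC)[N:2](C)[c:4]1ccncc1.[Cl-:9]`. B5 carries two methoxy groups, the pyridine ring through C4, and N2, and it bears the formal negative charge. N2 carries a methyl group and Cl9. The ring nitrogen stands opposite C4.

B: Which bonds change?

A: C4-B5 breaks, N2-Cl9 breaks and C4-N2 forms, while chloride leaves. The step drawn here, read from left to right, is a shift of carbon from boron to nitrogen with loss of chloride.

B: What would someone with only these structures have said?

A: The forecaster pictured the C4-B5 bond as the nucleophile, N2 as the electrophilic centre and Cl9 as the leaving group. The forecaster reasoned that the nitrogen-chlorine bond was weak and that chloride was a good leaving group. The displacement should need little push. The electron-poor pyridine ring was expected to be a poor migrating group and should raise the barrier somewhat. The forecaster assumed that C4 was already held next to N2 and that preorganization would cost nothing.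

B: And the energy of the whole step?

A: The forecaster expected a strong carbon-nitrogen bond and a boron-nitrogen pi interaction to form. It reasoned that the two methoxy groups would stabilise the trivalent boron. The released anion should add to the payoff, and the step should run strongly downhill.

B: How high is the saddle point in the calculation?

A: The level is ωB97M-V/def2-TZVP//B3LYP-D3(BJ)/ma-def2-SVP (with p functions on hydrogen) in a conductor-like polarizable continuum model of tetrahydrofuran, the energies are given in electronic energy and a barrier is counted from the reactant at its lowest located minimum, unless something else is named; the geometries were optimised in that medium too. That saddle point carries a 24.3 kcal/mol barrier at ωB97M-V/def2-TZVP//B3LYP-D3(BJ)/ma-def2-SVP (with p functions on hydrogen) in a conductor-like polarizable continuum model of tetrahydrofuran, in electronic energy, above the reactant at its lowest located minimum. The blind forecast of 15.0 kcal/mol for the barrier in electronic energy above the reactant at its lowest located minimum at ωB97M-V/def2-TZVP//B3LYP-D3(BJ)/ma-def2-SVP (with p functions on hydrogen) in a conductor-like polarizable continuum model of tetrahydrofuran proved 9.3 kcal/mol too low.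

B: Does that number stay put when the kind of energy changes?

A: Next comes a 23.4 kcal/mol barrier at ωB97M-V/def2-TZVP//B3LYP-D3(BJ)/ma-def2-SVP (with p functions on hydrogen) in a conductor-like polarizable continuum model of tetrahydrofuran, in electronic energy with zero-point energy, above the reactant at its lowest located minimum. Then the calculation has a 23.5 kcal/mol barrier at ωB97M-V/def2-TZVP//B3LYP-D3(BJ)/ma-def2-SVP (with p functions on hydrogen) in a conductor-like polarizable continuum model of tetrahydrofuran, in enthalpy, above the reactant at its lowest located minimum.

B: And free energy?

A: Here the saddle point has a 23.1 kcal/mol barrier at ωB97M-V/def2-TZVP//B3LYP-D3(BJ)/ma-def2-SVP (with p functions on hydrogen) in a conductor-like polarizable continuum model of tetrahydrofuran, in free energy (harmonic, 1 atm), above the reactant at its lowest located minimum. The treatment of low modes gives a 23.1 kcal/mol barrier at ωB97M-V/def2-TZVP//B3LYP-D3(BJ)/ma-def2-SVP (with p functions on hydrogen) in a conductor-like polarizable continuum model of tetrahydrofuran, in free energy (low modes after Grimme, 1 atm), above the reactant at its lowest located minimum.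

B: What about the standard state?

A: The standard state is the reference pressure or concentration to which the free energy of a dissolved species refers. The harmonic treatment then gives a 23.1 kcal/mol barrier at ωB97M-V/def2-TZVP//B3LYP-D3(BJ)/ma-def2-SVP (with p functions on hydrogen) in a conductor-like polarizable continuum model of tetrahydrofuran, in free energy (harmonic, 1 M), above the reactant at its lowest located minimum. The low-mode treatment gives a 23.1 kcal/mol barrier at ωB97M-V/def2-TZVP//B3LYP-D3(BJ)/ma-def2-SVP (with p functions on hydrogen) in a conductor-like polarizable continuum model of tetrahydrofuran, in free energy (low modes after Grimme, 1 M), above the reactant at its lowest located minimum.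

B: Is there a second starting point for the count?

A: The path has a minimum of its own at the reactant end. From there the count gives a 21.5 kcal/mol barrier at ωB97M-V/def2-TZVP//B3LYP-D3(BJ)/ma-def2-SVP (with p functions on hydrogen) in a conductor-like polarizable continuum model of tetrahydrofuran, in electronic energy, above the minimum at the reactant end of the path.

B: Where does the step lead?

A: The step has a -60.3 kcal/mol reaction energy at ωB97M-V/def2-TZVP//B3LYP-D3(BJ)/ma-def2-SVP (with p functions on hydrogen) in a conductor-like polarizable continuum model of tetrahydrofuran, in electronic energy, between the separate, relaxed molecules of the two sides. The blind forecast of -48.0 kcal/mol for the reaction energy in electronic energy between the separate, relaxed molecules of the two sides at ωB97M-V/def2-TZVP//B3LYP-D3(BJ)/ma-def2-SVP (with p functions on hydrogen) in a conductor-like polarizable continuum model of tetrahydrofuran proved 12.3 kcal/mol too high. The path shows a -69.2 kcal/mol reaction energy at ωB97M-V/def2-TZVP//B3LYP-D3(BJ)/ma-def2-SVP (with p functions on hydrogen) in a conductor-like polarizable continuum model of tetrahydrofuran, in electronic energy, between the minima at the two ends of the path. It also shows a -77.3 kcal/mol reaction energy at B3LYP-D3(BJ)/ma-def2-SVP (with p functions on hydrogen) in a conductor-like polarizable continuum model of tetrahydrofuran, in electronic energy, between the minima at the two ends of the path.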